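Start with the groups on and next to the reacting atoms, as you see them in this drawing: `C[C:1](C)([C:7]#[CH:4])[O:9][S@@:8](=O)c1cccc([N+](=O)[O-])c1>>C[C:1](C)=[C:7]=[CH:4][S:8](=O)(c1cccc([N+](=O)[O-])c1)=[O:9]`. As drawn, from left to right, this step is a [2,3] rearrangement of a propargyl sulfinate to an allenyl sulfone. What sits on C1 in the reactant? Two methyl groups, the alkyne carbon C7 and the oxygen O9, with no hydrogen on C1. C7 is triply bonded to C4, the end of the alkyne, and C4 carries one hydrogen. O9 links C1 to the sulfur S8. And what does S8 hold? It holds O9, another oxygen by a double bond, and a benzene ring with a nitro group meta to the sulfur, and its configuration is drawn as defined. Which bonds change between these atoms? C4-S8 forms, joining the end of the alkyne to the sulfur. C1-O9 breaks, which leaves O9 bonded to S8 alone. C7-C1 rises to a double bond, O9-S8 rises to a double bond, and C4-C7 goes from triple to double. What do you have in the product? An allene chain runs through C1, C7 and C4, with the two methyl groups on C1 at one end and, at the other, C4 bearing its hydrogen and the sulfur. S8 now carries two doubly bonded oxygens, C4 and the nitro-substituted benzene ring. At the saddle point the reacting atoms form a ring of five atoms. All barriers rest on electronic energies from B3LYP-D3(BJ)/def2-SVP; nothing was optimised in a solvent model: the gas-phase geometries are kept, and the energy in such a model is computed on them as they are; the zero of every barrier is the reactant at its lowest located minimum. The barrier of this step is 29.6 kcal/mol in the gas phase, 28.7 kcal/mol in a conductor-like polarizable continuum model of toluene; that makes a shift of -0.9 kcal/mol. With 85 steps of this class counted, eight of ten shifts lie from -1.6 kcal/mol to -0.7 kcal/mol, around a median of -1.0 kcal/mol; this step is one of the counted; it lies within that span. Should a further step of the class come up, the class's rule gives that step's barrier in the conductor-like model of toluene as the one in the gas phase less 1.0 kcal/mol, plus or minus 0.6 kcal/mol, the farthest that the span runs from its median; that margin is on the change of medium alone; more than half of the median shift is margin here (0.6 kcal/mol of 1.0 kcal/mol): the direction carries to a further step, the size much less so. With this step's own numbers the rule reads 29.6 kcal/mol less 1.0 kcal/mol, or 28.6 kcal/mol; the barrier computed in the conductor-like model of toluene is 28.7 kcal/mol, so that 0.1 kcal/mol lies between the two, inside the margin; with nothing taken off the gap would be 0.9 kcal/mol.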